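The diene `CO[C:5]1=[CH:7]C[CH:6]=[CH:4]1` is a five-membered carbocycle in which C7, C5, C4 and C6 make up the conjugated unit; a methoxy group sits on the inner carbon C5, and a methylene group links the two termini C7 and C6. Its partner `O=C/[CH:9]=[CH:1]/Cl` has a double bond between C9 and C1, with an aldehyde group on C9 and a chlorine atom on C1. In the step C7-C9 forms and C6-C1 forms, C7-C5 and C4-C6 drop to single bonds, C9-C1 drops to a single bond, and C5-C4 rises to a double bond. The product `COC1=C[C@H]2C[C@@H]1[C@H](C=O)[C@H]2Cl` is bicyclic, with the methylene group as its bridge. At the transition state the reacting atoms form a ring of six atoms, and its shape is exo, with the aldehyde's carbonyl group s-cis to the C9-C1 double bond.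

The forecaster reasoned that the methoxy group makes the diene a strong nucleophilic partner, and it reasoned that the aldehyde group and the chlorine atom make the alkene a good counterpart. The barrier was therefore expected to lie below that of the unsubstituted parent reaction. The forecaster argued that the methoxy group should direct the remote terminus toward the aldehyde-bearing carbon, so that the pairing drawn here would be the electronically poorer one and would cost some extra energy. For the reaction energy the forecaster reasoned that trading two pi bonds for two sigma bonds should release much energy, and it thought that the stabilised enol ether unit of the diene would take a little of that away.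

An energy needs a convention: the level is ωB97M-V/def2-TZVP//B3LYP-D3(BJ)/def2-SVP in the gas phase and the energies are given in electronic energy, unless something else is named; a barrier is counted from the separated molecules. For the saddle point the calculation finds a barrier of 15.6 kcal/mol in electronic energy above the separated molecules at ωB97M-V/def2-TZVP//B3LYP-D3(BJ)/def2-SVP in the gas phase. On this height, the blind forecast of 14.0 kcal/mol for the barrier in electronic energy above the separated molecules at ωB97M-V/def2-TZVP//B3LYP-D3(BJ)/def2-SVP in the gas phase was 1.6 kcal/mol too low, which counts as a hit. The two sides of the reaction are separated by a -32.1 kcal/mol reaction energy in electronic energy between the separate, relaxed molecules of the two sides at ωB97M-V/def2-TZVP//B3LYP-D3(BJ)/def2-SVP in the gas phase. The blind forecast of -29.0 kcal/mol for the reaction energy in electronic energy between the separate, relaxed molecules of the two sides at ωB97M-V/def2-TZVP//B3LYP-D3(BJ)/def2-SVP in the gas phase was 3.1 kcal/mol too high.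

The same saddle point can be quoted in other kinds of energy. With the vibrational ground level included, going from electronic energy to electronic energy with zero-point energy at B3LYP-D3(BJ)/def2-SVP in the gas phase raises the barrier, counted from the separated molecules, by 1.8 kcal/mol. Next in the series, going from electronic energy to enthalpy at B3LYP-D3(BJ)/def2-SVP in the gas phase raises the barrier, counted from the separated molecules, by 1.1 kcal/mol. The free energy follows as a barrier of 30.8 kcal/mol in free energy (harmonic, 1 atm) above the separated molecules at ωB97M-V/def2-TZVP//B3LYP-D3(BJ)/def2-SVP in the gas phase. With the other treatment of the soft vibrations the result is a barrier of 31.2 kcal/mol in free energy (low modes after Grimme, 1 atm) above the separated molecules at ωB97M-V/def2-TZVP//B3LYP-D3(BJ)/def2-SVP in the gas phase. The standard state of a free energy for a dissolved species is a fixed concentration of one mole per litre in place of a fixed gas pressure. Referred to that state, the saddle point has a barrier of 28.9 kcal/mol in free energy (harmonic, 1 M) above the separated molecules at ωB97M-V/def2-TZVP//B3LYP-D3(BJ)/def2-SVP in the gas phase.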